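A forecaster at this step saw the drawn structures, the bonds that change, the level and the medium, and saw no number of the calculation. The step as drawn is `c1coc(-c2cc[n:2][c:4]([N:3]=[N+:9]=[N-:8])c2)c1>>c1coc(-c2cc[n:2]3[n:8][n:9][n:3][c:4]3c2)c1`. As drawn, from left to right, this step is an azide-tetrazole ring closure. On the left an azide chain, with the atoms N3, N9 and N8, stands on C4 of a pyridine ring, and C4 is bonded to the ring nitrogen N2. A furan ring is attached to the pyridine at the position para to N2. On the right the pyridine carries a fused five-membered ring. The new bond is N2-N8, and no bond breaks. The drawing leaves three questions open: how high the barrier stands, how long the new bond is at the transition state, and where that point lies on the path.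

From the structures one would expect the lone pair on N2 to attack the terminal nitrogen N8 while the azide chain bends. The forecaster thought that N8 would be electron-poor enough to accept that attack. The forecaster reasoned that the azide would have to turn toward N2. It reasoned that this bending would give up part of the linear conjugation of the chain and cost energy. The forecaster expected the furyl group to enrich N2 slightly and to lower the barrier a little. It expected the ring nitrogen to draw electron density from the azide and to make the closure somewhat easier. The forecaster judged that the cost of bending and lost conjugation would be repaid in part at the transition state, but not in full. The forecaster expected the forming bond to be clearly shorter than a nonbonded contact and clearly longer than in the product. It expected a central transition state, roughly midway along the path.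

Now to the computed path. The level is ωB97M-V/def2-TZVP//B3LYP-D3(BJ)/def2-SVP in the gas phase and the energies are given in electronic energy, unless something else is named; a barrier is counted from the minimum at the reactant end of the path. The calculation gives this closure a barrier of 20.1 kcal/mol in electronic energy above the minimum at the reactant end of the path at ωB97M-V/def2-TZVP//B3LYP-D3(BJ)/def2-SVP in the gas phase. The blind forecast of 17.0 kcal/mol for the barrier in electronic energy above the minimum at the reactant end of the path at ωB97M-V/def2-TZVP//B3LYP-D3(BJ)/def2-SVP in the gas phase came out 3.1 kcal/mol too low. The whole step comes with a -4.1 kcal/mol reaction energy in electronic energy between the minima at the two ends of the path at ωB97M-V/def2-TZVP//B3LYP-D3(BJ)/def2-SVP in the gas phase.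

The saddle point between the two minima has a single imaginary frequency of 271i cm-1, and along the path the bonds change in one stage. Two lengths describe the new bond, N2-N8 at 1.35 Å at the product end of the path and N2-N8 at 1.98 Å at the transition state. The forecast of 2.05 Å for N2-N8 came out 0.07 Å too long, which counts as a hit.

The last question concerns the progress of the bonds at that point. By bond order is meant the Wiberg bond order in the IAO basis, by charge the IAO charge, at B3LYP-D3(BJ)/def2-SVP. The three changing bonds show an N2-N8 bond order of 0.44 at the transition state, a C4-N3 bond order of 1.17 and an N9-N8 bond order of 2.09. N2-N8 has made 36% of its change in bond order. As for the place of the saddle point on the path, the blind forecast that the transition state would be central does not hold: the transition state is early.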